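Notes to self, reactant end of the path: the anion `COC(=O)[C:7]1([C:8](=[O:4])[N-:9][Cl:6])CC1`, every bond still as drawn. The reactant holds a three-membered carbon ring. C7 is one of its atoms and carries two groups, the methyl ester group and the carbonyl carbon C8. C8 is double-bonded to O4 and single-bonded to N9, and N9 carries the negative charge and Cl6. The whole step as drawn: `COC(=O)[C:7]1([C:8](=[O:4])[N-:9][Cl:6])CC1>>COC(=O)[C:7]1([N:9]=[C:8]=[O:4])CC1.[Cl-:6]`. The step drawn here, read from left to right, is a Hofmann rearrangement of an N-haloamide anion to an isocyanate and a halide ion.

Reading the two sides against each other, C7-N9 forms, C7-C8 breaks and N9-Cl6 breaks. Chlorine leaves as `[Cl-]`, so the negative charge sits on N9 on the left and on the chloride ion on the right. The organic product is `COC(=O)[C:7]1([N:9]=[C:8]=[O:4])CC1`, where N9 stands between C7 and C8. In that structure C8-N9 rises to a double bond, and C7 holds N9 in place of C8. The ester group and the two ring methylene carbons are drawn alike on both sides.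

Conventions for these notes: here the level is B3LYP-D3(BJ)/ma-def2-SVP (with p functions on hydrogen) in a conductor-like polarizable continuum model of water, energies are told in electronic energy and a barrier is measured from the minimum at the reactant end of the path, save where something else is named; the geometries were optimised in that medium too. For the bonds, bond orders are Wiberg bond orders in the IAO basis.

Three distances to watch from here on are C7-N9, C7-C8 and N9-Cl6. At 2% of the stretch of the path in which the bonds change, the electronic energy at B3LYP-D3(BJ)/ma-def2-SVP (with p functions on hydrogen) in a conductor-like polarizable continuum model of water is 5.4 kcal/mol above the minimum at the reactant end of the path, with C7-N9 at 2.31 Å (bond order 0.04), C7-C8 at 1.56 Å (0.87), N9-Cl6 at 1.99 Å (0.83).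

Next, the saddle point of the path. Where does the transition state lie? The transition state comes at 38% of the stretch of the path in which the bonds change. What do C7-N9, C7-C8 and N9-Cl6 look like at that spot? At 38% of the stretch of the path in which the bonds change, the electronic energy at B3LYP-D3(BJ)/ma-def2-SVP (with p functions on hydrogen) in a conductor-like polarizable continuum model of water is 16.5 kcal/mol above the minimum at the reactant end of the path, with C7-N9 at 1.98 Å (bond order 0.32), C7-C8 at 1.66 Å (0.62), N9-Cl6 at 2.44 Å (0.31). Early or late, by the bond orders? Early or late is judged here by the bond orders: on average the three forming and breaking bonds have come 43% of their way at the transition state (early under 40%, late over 60%), which makes it central; the place on the way, in per cent of the stretch, is a second measure.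

How high is the barrier? The calculation gives a 16.5 kcal/mol barrier at B3LYP-D3(BJ)/ma-def2-SVP (with p functions on hydrogen) in a conductor-like polarizable continuum model of water, in electronic energy, above the minimum at the reactant end of the path. Beside it stands a 23.1 kcal/mol barrier at ωB97M-V/def2-TZVP//B3LYP-D3(BJ)/ma-def2-SVP (with p functions on hydrogen) in a conductor-like polarizable continuum model of water, in electronic energy, above the minimum at the reactant end of the path.

Do the three bonds change together or one after the other? Along the path N9-Cl6 changes before C7-N9, and along the path C7-C8 lags behind N9-Cl6. And what about C7-C8 against C7-N9, the two bonds at C7? Along the path C7-C8 and C7-N9 change together. Where does each bond reach its midpoint? N9-Cl6 is half changed at 30% of the stretch of the path in which the bonds change; C7-N9 is half changed at 51% of that stretch, and C7-C8 is half changed at 50% of that stretch. At the saddle point, how does N9-Cl6 stand against the two bonds at C7? At the transition state, C7-N9 is less advanced than N9-Cl6, and at the transition state, N9-Cl6 is further along than C7-C8.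

One more look at C7-N9, C7-C8 and N9-Cl6. At 100% of the stretch of the path in which the bonds change, the electronic energy at B3LYP-D3(BJ)/ma-def2-SVP (with p functions on hydrogen) in a conductor-like polarizable continuum model of water is 25.5 kcal/mol below the minimum at the reactant end of the path, with C7-N9 at 1.46 Å (bond order 0.91), C7-C8 at 2.11 Å (0.06), N9-Cl6 at 3.00 Å (0.01). The path goes on beyond the point at 100% of that stretch: the energy there is still 20.0 kcal/mol above the minimum at the product end of the path. The calculation assigns the step a reaction energy of -45.5 kcal/mol at B3LYP-D3(BJ)/ma-def2-SVP (with p functions on hydrogen) in a conductor-like polarizable continuum model of water, in electronic energy, between the minima at the two ends of the path.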